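Start with what sits on the reacting atoms in `CC(C)O[C:3]([N-:9][N+:8]#[C:1]C)=[C:6](C)[CH3:2]>>CC(C)O/[C:3](=[N:9]/[N:8]=[CH:1]/C)[C:6](C)=[CH2:2]`. C2 is a methyl carbon carrying H2, and it hangs on C6, which bears a second methyl group and a double bond to C3. C3 carries an isopropoxy group and N9. C1, at the other end of the chain, bears a methyl group and a triple bond to N8, and N8 is joined to N9. As drawn, from left to right, this step is a [1,6] shift of hydrogen from a methyl group, cis to the dipole on the far carbon of the vinyl group, to the nitrile carbon of an N-vinyl nitrile imine, giving an azine. This shift is one of two rival steps of this nitrile imine, and this calculation does not show it to beat the other, ring closure to a 4H-pyrazole; with an alkoxy group on its inner carbon the product has an azine's skeleton, but strictly it is a hydrazonate ester. The reactant carries a formal minus charge on N9 and a formal plus charge on N8. One bond breaks, H2-C2, and one forms, H2-C1. C2-C6 rises to a double bond, C3-N9 rises to a double bond, and C6-C3 drops to a single bond. N8-C1 is drawn triple in the reactant and double in the product. In the product C1 bears the former H2 beside its methyl group, C2 is a methylene end, and the formal charges are gone. The geometries come from B3LYP-D3(BJ)/def2-SVP; the barriers, electronic energies in the gas phase, count from the reactant at its lowest located minimum. This step's barrier is 26.3 kcal/mol at M06-2X/def2-TZVP and 24.0 kcal/mol at ωB97M-V/def2-TZVP: it moves by -2.3 kcal/mol. The 99 steps of its class computed alike show -1.9 kcal/mol in the median for that change, eight of ten between -3.8 kcal/mol and -1.4 kcal/mol: this step lies inside that span. On a next step computed alike the M06-2X/def2-TZVP barrier and the class's median together estimate the barrier that ωB97M-V/def2-TZVP would give, allowance 1.9 kcal/mol: for eight of ten or more of the counted steps the allowance was enough. Before anything is added, this step's two barriers stand 2.3 kcal/mol apart; the sum comes to 24.4 kcal/mol with the median, 0.4 kcal/mol away: within the allowance. This step is itself among the 99 steps counted.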